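`CCC[CH2:4][CH2:5][O:9][C:8](C)=[O:3]`

What does the group on C4 do to this elimination, propyl against oxazol-2-yl?

Let us begin with the drawings and take it step by step. The propyl member runs as `CCC[CH2:4][CH2:5][O:9][C:8](C)=[O:3]>>CCC[CH:4]=[CH2:5].C[C:8](=[O:9])[OH:3]`, and the oxazol-2-yl member runs as `C[C:8](=[O:3])[O:9][CH2:5][CH2:4]c1ncco1>>C[C:8]([OH:3])=[O:9].c1coc([CH:4]=[CH2:5])n1`. In both, H4 sits on C4, O9 joins C5 to C8, and O3 is the carbonyl oxygen on C8. H4-O3 forms, while H4-C4 and C5-O9 break. C4-C5 rises to a double bond, O9-C8 rises to a double bond, and C8-O3 drops to a single bond. The reacting atoms C4, C5, O9, C8, O3 and H4 form a ring of six atoms at the transition state. The group that varies sits directly on C4, a reacting atom, and that atom gives up H4. The propyl group is an open chain of three carbons. The oxazol-2-yl group is a five-membered ring holding one nitrogen and one oxygen, attached through the carbon between those two atoms.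

So three questions are open. How high is the barrier with each group? How long are the three bonds that form or break at the transition state? What charge sits on each reacting atom?

A word on the energies: what follows is electronic energy at ωB97M-V/def2-TZVP on geometries from B3LYP-D3(BJ)/def2-SVP in the gas phase wherever nothing else is named, with each barrier counted from the reactant at its lowest located minimum. Taking the two groups in turn, from the oxazol-2-yl member to the propyl member the barrier in electronic energy above the reactant at its lowest located minimum at ωB97M-V/def2-TZVP//B3LYP-D3(BJ)/def2-SVP in the gas phase goes up by 5.6 kcal/mol, from 46.5 kcal/mol to 52.1 kcal/mol. Alongside it, the barrier in electronic energy above the reactant at its lowest located minimum at B3LYP-D3(BJ)/def2-SVP in the gas phase for the oxazol-2-yl member, 42.9 kcal/mol, is lower than that for the propyl member, 48.7 kcal/mol.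

Now to each transition state, and for what the atoms do there, the charges are IAO charges and the bond orders are of Wiberg's kind, in the IAO basis, at B3LYP-D3(BJ)/def2-SVP. The transition state is central in both members. The group stands on C4. The bond to ask about next is H4-C4, the one that breaks at that atom. H4-C4 at the transition state of the oxazol-2-yl member, 1.47 Å, is longer than that bond at the transition state of the propyl member, 1.31 Å. How long is the new bond H4-O3? H4-O3 at the transition state of the oxazol-2-yl member, 1.17 Å, is shorter than that bond at the transition state of the propyl member, 1.31 Å. At the other end of the ring, how long is C5-O9? C5-O9 at the transition state of the propyl member, 2.00 Å, is longer than that bond at the transition state of the oxazol-2-yl member, 1.78 Å. Within the oxazol-2-yl member the three bonds can be set beside one another: at the transition state of the oxazol-2-yl member, H4-C4 is further along than C5-O9, and at the transition state of the oxazol-2-yl member, C5-O9 is less advanced than H4-O3.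

Where does the step end? The reaction energy in electronic energy between the separate, relaxed molecules of the two sides at ωB97M-V/def2-TZVP//B3LYP-D3(BJ)/def2-SVP in the gas phase for the oxazol-2-yl member, 16.1 kcal/mol, and that for the propyl member, 16.5 kcal/mol, are about the same.

Now the charges, beginning with the carbon that bears the group: the charge on C4 at the transition state of the propyl member, -0.32 e, is more positive than that at the transition state of the oxazol-2-yl member, -0.39 e. On C5, the charge on C5 at the transition state of the oxazol-2-yl member, -0.05 e, and that at the transition state of the propyl member, -0.05 e, are about the same. On O9, the charge on O9 at the transition state of the oxazol-2-yl member, -0.38 e, is more positive than that at the transition state of the propyl member, -0.46 e. On O3, the oxygen that takes up H4, the charge on O3 at the transition state of the oxazol-2-yl member, -0.43 e, is more positive than that at the transition state of the propyl member, -0.48 e.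

Does the charge on O3 go along with the barrier in this pair?

In this pair the lower barrier in electronic energy above the reactant at its lowest located minimum at ωB97M-V/def2-TZVP//B3LYP-D3(BJ)/def2-SVP in the gas phase goes with the less negative charge on O3 at the transition state.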